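`CCC/[C:8](C)=[S+:1]/[O-:6].FC(F)[C:9]#[CH:2]`

Notes for later. C8 carries a methyl and a propyl group and is drawn double-bonded to S1. S1 holds the formal plus charge, and O6, singly bonded to S1, holds the formal minus charge. C8 has no hydrogen on it. In the other molecule, C9 carries the difluoromethyl group, and C2 is the terminal carbon with its one hydrogen.

The reaction as drawn: `CCC/[C:8](C)=[S+:1]/[O-:6].FC(F)[C:9]#[CH:2]>>CCC[C@@:8]1(C)[S:1][O:6][C:9](C(F)F)=[CH:2]1`.

The step drawn here, read from left to right, is a 1,3-dipolar cycloaddition of a sulfine (a thiocarbonyl oxide) to an alkyne.

Reading the two sides against each other: two bonds form, C8-C2 and O6-C9. So the carbon with the two alkyl groups meets the terminal alkyne carbon, and the oxygen meets the carbon bearing the difluoromethyl group. C8-S1 drops to a single bond. C2-C9 is drawn triple on the left and double on the right. S1 and O6 are joined on both sides of the arrow. The formal charges are gone on the right. C2 keeps its hydrogen, and the difluoromethyl group stays on C9. The drawn product is a five-membered ring: going round it, one meets C8, S1, O6, C9 and C2. C8 is a stereocentre there, with methyl, propyl, S1 and C2 as its four neighbours.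

What the drawing leaves open is the path between the two sides. From here on, the level is B3LYP-D3(BJ)/def2-SVP in the gas phase and the energies are given in electronic energy, unless something else is named; a barrier is counted from the complex of the two partners. The bond orders are of Wiberg's kind, in the IAO basis.

Where on the path does the transition state lie? The transition state comes at 37% of the stretch of the path in which the bonds change. The atoms to watch at that point are C8, C2, O6 and C9. 37% into the stretch of the path in which the bonds change, the electronic energy at B3LYP-D3(BJ)/def2-SVP in the gas phase stands at 20.2 kcal/mol above the complex of the two partners; C8-C2 is 2.20 Å long (bond order 0.34), O6-C9 is 2.18 Å long (0.27).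

Put as a barrier, how high is that saddle point? The calculation gives a barrier in electronic energy above the complex of the two partners at B3LYP-D3(BJ)/def2-SVP in the gas phase that comes to 20.2 kcal/mol. Beside it the calculation has a barrier in electronic energy above the complex of the two partners at ωB97M-V/def2-TZVP//B3LYP-D3(BJ)/def2-SVP in the gas phase that comes to 25.8 kcal/mol.

How far have the bond changes come at the transition state? Judged by how far the bond changes have come, the transition state is early.

Do C8-C2 and O6-C9 change together or one after the other? C8-C2 reaches half of its change at 47% of the stretch of the path in which the bonds change, and O6-C9 reaches half of its change at 57% of that stretch.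

In how many stages does the path run? The path runs in one stage.

The bonds to read again are C8-C2 and O6-C9. 98% into the stretch of the path in which the bonds change, the electronic energy at B3LYP-D3(BJ)/def2-SVP in the gas phase stands at 34.7 kcal/mol below the complex of the two partners; C8-C2 is 1.60 Å long (bond order 0.96), O6-C9 is 1.43 Å long (0.99). The point at 98% of that stretch is not the path's end: its energy stands 20.6 kcal/mol above the minimum at the product end of the path. In the calculation the step has a reaction energy in electronic energy between the minima at the two ends of the path at B3LYP-D3(BJ)/def2-SVP in the gas phase that comes to -55.3 kcal/mol. A basis as small as def2-SVP describes oxidised sulfur poorly. With the geometries unchanged, a better level, ωB97M-V/def2-TZVP, gives this step a reaction energy of -47.6 kcal/mol.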